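Bonds to make and bonds to break, named by their atom labels: that is your task for this case, and you read them from the reaction as drawn, `CC[C:5](C1CC1)=[O+:8][BH-:9](C)C>>CC[C@@H:5](C1CC1)[O:8][B:9](C)C`. The step drawn here, read from left to right, is a hydride shift from boron to carbon in the Lewis adduct of a borane and a carbonyl compound. Now take the left-hand side with me. What do you have there? One molecule, a ketone bound through its oxygen to a borane. The carbonyl carbon is C5, and it carries an ethyl group and a cyclopropyl group besides its double bond to O8. O8 bears the formal positive charge and has a single bond to B9. B9 bears the formal negative charge, and its four substituents are O8, H9 and two methyl groups. Where is the hydrogen that has to travel? It stands on B9, and the carbon that receives it is C5, the atom next to O8. Which bonds change, then? H9-C5 forms and B9-H9 breaks: one new bond, one lost. C5-O8 drops to a single bond. B9-O8 is drawn as a single bond on both sides of the arrow. What about the ethyl, cyclopropyl and methyl groups? They stay on C5 and B9 as drawn, and the three-membered ring stays closed. What is new in the product? C5 now bears the former H9 and has four different substituents, so it is drawn as a stereocentre with one configuration given. B9 now has three substituents, O8 and the two methyl groups, and the formal charges on O8 and B9 are gone. The geometries come from B3LYP-D3(BJ)/def2-SVP; the barriers, electronic energies in the gas phase, count from the reactant at its lowest located minimum. This step's barrier reads 13.1 kcal/mol at M06-2X/def2-TZVP and 13.3 kcal/mol at ωB97M-V/def2-TZVP, a move by +0.2 kcal/mol. For that change the class's median is 0.0 kcal/mol over 120 steps computed alike; eight of ten lie between -0.3 kcal/mol and +0.4 kcal/mol; this step lies inside that span. A small median move, 0.0 kcal/mol: what counts on a next step of this class computed alike is the allowance, 0.4 kcal/mol around the barrier at M06-2X/def2-TZVP with the median added: it held in eight of ten or more of these steps. For this step the sum is 13.1 kcal/mol and the barrier at ωB97M-V/def2-TZVP 13.3 kcal/mol: 0.2 kcal/mol apart, within the allowance; with nothing added the two barriers lie 0.2 kcal/mol apart; this step is one of the 120 steps counted.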